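Two bonds to track in `[C@H]1(C)[N:7]2CCC[C@@H]2C[C@H](NC(c2cc(Cl)c(N)cc2OC)=O)C1.[Br:2][CH2:5]C=C>>C=C[CH2:5][N@+:7]12CCC[C@@H]1C[C@H](NC(=O)c1cc(Cl)c(N)cc1OC)C[C@H]2C.[Br-:2]`: N7-C5 forms and C5-Br2 breaks. What happens here is a substitution of halide by a tertiary amine. Reading the drawing, N7 in the substrate carries three carbons and no formal charge; in the product it carries four carbons and a formal positive charge, and Br2 stands alone as bromide. So two neutral molecules stand on the left, a cation and an anion on the right. The methoxy group, the amino group, the chlorine and the amide on the substrate's benzene ring are drawn the same on both sides.

One saddle point lies between these two sides, and I keep saying "the barrier" as if it came as one number. How high is it? In which kind of energy? Counted from what?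

Convention for these notes: gas-phase electronic energy is meant, counted from the separate molecules, unless said otherwise. The origin of both energies and geometries is the neural network potential OrbMol v2. Under that convention the calculation finds an 18.1 kcal/mol barrier, in electronic energy, above the separated molecules. A single starting conformer stands behind the barrier.

Now the kind of energy. For the same saddle point the calculation finds a 34.0 kcal/mol barrier, in free energy (low modes after Grimme, at 298 K and 1 atm), above the isolated molecules. In that treatment each vibration's entropy lies between that of a harmonic oscillator and that of a free rotor, the softer the vibration the closer to the rotor, while zero-point energy and enthalpy stay harmonic. Free energy instead of electronic energy raises the barrier from the separated molecules by 15.9 kcal/mol.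

Next, the zero. Two partners offer a second one, the minimum that they form with each other, and I need to keep it apart from the first. How far apart do the two zeros lie? The calculation puts the saddle point at a 26.9 kcal/mol barrier, in electronic energy, above the complex of both partners. From the two partners' complex the electronic barrier is 8.8 kcal/mol higher than from the separated molecules. On the free-energy side, the same zero gives a 29.4 kcal/mol barrier, in free energy, above the complex of both partners. The potential imitates ωB97M-V in def2-TZVPD.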